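To make and to break, in `C[Si](C)(C)O[CH2:6][C:2][N:5](C)C>>C[Si](C)(C)O/[CH:6]=[CH:2]/[N:5](C)C`: H6-C2 forms, H6-C6 breaks. The step drawn here, read from left to right, is a 1,2-shift of hydrogen in a singlet carbene.

Start with the reactant. C2 is the carbene carbon: as drawn it has two neighbours, N5 and C6, and carries no hydrogen. N5 bears two methyl groups besides C2, so C2 has a dimethylamino group on it. C6 is a methylene carbon: its neighbours are C2, an oxygen and two hydrogens, one of them H6. That oxygen links C6 to a silicon carrying three methyl groups, so the group on C6 is a trimethylsilyloxy group. The molecule is an open chain, running from the dimethylamino group through C2 and C6 to the silyl ether oxygen, and it contains no ring. Neither side of the arrow has a formal charge.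

H6 is the atom that moves: it sits on C6, the neighbour of the carbene carbon, and its new place is on C2. N5 is attached to C2 and the oxygen to C6 on both sides of the arrow, and the silicon and its three methyl groups stand away from every bond that changes. The two molecules hold the same atoms, so they are isomers.

The product is an alkene: C6-C2 rises to a double bond, C2 now bears the former H6 and N5, C6 bears its one other hydrogen and the oxygen, and the oxygen and N5 are drawn trans across the new double bond.

Electronic energies in the gas phase, barriers from the reactant at its lowest located minimum; both levels on geometries from B3LYP-D3(BJ)/def2-SVP. Between B3LYP-D3(BJ)/def2-SVP and ωB97M-V/def2-TZVP this step's barrier moves by +2.5 kcal/mol: from 26.0 kcal/mol to 28.5 kcal/mol. The 117 steps of its class computed alike show +0.8 kcal/mol in the median for that change, eight of ten between -0.7 kcal/mol and +2.2 kcal/mol: this step lies over the upper end of that span. A next step of this class computed alike: its barrier at B3LYP-D3(BJ)/def2-SVP plus the class's median, give or take 1.5 kcal/mol, is what to expect at ωB97M-V/def2-TZVP: it held in eight of ten or more of these steps. For this step the sum did not come within the allowance: 26.8 kcal/mol, 1.7 kcal/mol from its barrier at ωB97M-V/def2-TZVP; with nothing added the two barriers lie 2.5 kcal/mol apart; this step is itself among the 117 steps counted.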